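`O=c1o[cH:8][c:3](C(F)(F)F)[cH:6][cH:1]1.CS[C:9]#[CH:2]>>CS[C:9]1=[CH:2][C@@H:8]2OC(=O)[C@H:1]1[CH:6]=[C:3]2C(F)(F)F`

`O=c1o[cH:8][c:3](C(F)(F)F)[cH:6][cH:1]1.O=[N+]([O-])c1ccc([C:9]#[CH:2])cc1>>O=C1O[C@H:8]2[C:3](C(F)(F)F)=[CH:6][C@@H:1]1[C:9](c1ccc([N+](=O)[O-])cc1)=[CH:2]2`

The two reactions shown share their class: either one, taken from left to right as drawn, is a Diels-Alder reaction of a 2-pyrone with an alkyne.

Both members have the same pyrone on the left-hand side. Its ring runs from the carbonyl carbon through the ring oxygen to C8, C3, C6 and C1, then back to the carbonyl carbon, and C3 carries the trifluoromethyl group. The partner on the left-hand side of each reaction is a terminal alkyne, with its hydrogen on C2 and its substituent on C9. The right-hand side of each reaction is one bicyclic molecule with C1 and C8 as bridgeheads. Three bridges join them: C9 and C2, C6 and C3, and the carbonyl carbon with the ring oxygen. Two bonds are new on the right-hand side of both members: C1-C9 and C8-C2. No drawn bond breaks. C9-C2, a triple bond on the left-hand side, is a double bond on the right-hand side. In the pyrone ring, C1-C6 and C3-C8 each drop to a single bond, and C6-C3 rises to a double bond. The one group that is changed stands on C9 on both sides, directly on an atom whose bonds change. In the methylthio member, the sulfur of the methylthio group is bonded to C9. In the 4-nitrophenyl member, a ring carbon of the 4-nitrophenyl group is bonded to C9, and the nitro group stands para to that carbon, further off from the atoms whose bonds change.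

A reaction energy is, for both members, the difference between the separate, relaxed molecules of the two sides, left-hand side subtracted from right-hand side; lower means further towards the negative; at 1.0 kcal/mol or less apart, two reaction energies are too close to call; the same structures, those optimised at B3LYP-D3(BJ)/def2-SVP, are used at both levels; what is compared throughout is the electronic reaction energy in the gas phase. At B3LYP-D3(BJ)/def2-SVP the reaction energy of the methylthio member is -42.2 kcal/mol and that of the 4-nitrophenyl member -38.1 kcal/mol; the two differ by 4.1 kcal/mol, with the methylthio member the lower. At ωB97M-V/def2-TZVP, -43.3 kcal/mol is computed as the reaction energy of the methylthio member, -40.1 kcal/mol as that of the 4-nitrophenyl member: a difference of 3.2 kcal/mol, and the methylthio member lies lower. The 4-nitrophenyl member's reaction energy less the methylthio member's equals the energy of an exchange on paper, in which the 4-nitrophenyl member's reaction runs forwards and the methylthio member's backwards. On going from B3LYP-D3(BJ)/def2-SVP to ωB97M-V/def2-TZVP the reaction energy of the methylthio member shifts by -1.1 kcal/mol, the one of the 4-nitrophenyl member by -2.0 kcal/mol; the difference was +4.1 kcal/mol and becomes +3.2 kcal/mol: a change of 0.9 kcal/mol. In this class, where 550 pairs of 320 reactions are counted, a reaction energy shifts by 2.0 kcal/mol in the median, a difference by 0.4 kcal/mol (sizes only); eight in ten differences change by 0.9 kcal/mol at most; of 430 pairs with a lower member at B3LYP-D3(BJ)/def2-SVP, that member is still the lower at ωB97M-V/def2-TZVP in 405, the other one in none, and the call is too close in 25; this pair is one of the pairs counted for the class. For one more pair from the class, no correction is applied: the difference at B3LYP-D3(BJ)/def2-SVP is taken over at ωB97M-V/def2-TZVP, and eight times out of ten that misses by 0.9 kcal/mol or less; of the 430 ranked pairs the ranking survives in 405; a difference changes by 0.4 kcal/mol in the median, a reaction energy on its own shifts by 2.0 kcal/mol: at least twice as much; the counts compare one setting with the other and give no verdict on either level. Held against that rule, this pair's difference changes by 0.9 kcal/mol, within the rule's 0.9 kcal/mol; and the methylthio member keeps the lower reaction energy from B3LYP-D3(BJ)/def2-SVP to ωB97M-V/def2-TZVP.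

How often such an estimate holds was counted on some computed cases of the class; for further cases it may hold less often.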